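Here is the step on the board, and for the moment your only job is to read it: `CS[CH:9]=[C:2]=O.CSC=[C:7]=[O:6]>>CS/C=[C:7]1\[C@@H:9](SC)[C:2](=O)[O:6]1`.

Start with the groups. On the left stands the same molecule twice. In the copy that reacts through C9, a methylthio group and a hydrogen sit on C9, and C9 is double-bonded to C2, which carries a doubly bonded oxygen. In the other copy the reacting atoms are C7 and O6: O6 is the oxygen on C7, and the carbon next to C7 carries the methylthio group.

Where do all these end up on the right? C9 is now a ring carbon that keeps its hydrogen and its methylthio group. C2 is a ring carbon with a carbonyl oxygen. C7 is a ring carbon with a double bond out of the ring, to the carbon that holds the second methylthio group. O6 is the ring oxygen. Count the ring: C7, C9, C2 and O6, four atoms.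

Which bonds must change? The new bond C9-C7 forms, and C2-O6 closes the ring. C9-C2 drops to a single bond, and so does C7-O6. One molecule gives up a carbon-carbon double bond, the other a carbon-oxygen double bond.

The step drawn here, read from left to right, is a [2+2] cycloaddition of two ketenes to a 4-alkylidene beta-lactone (the diketene type).

Now to the calculation. The saddle point and the minima on both sides were optimised at B3LYP-D3(BJ)/def2-SVP, and every other level you meet today is a single point on those geometries. How high is the barrier at each level? How far apart do the levels put it? What follows is electronic energy at B3LYP-D3(BJ)/def2-SVP in the gas phase wherever nothing else is named, with each barrier counted from the separated molecules.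

Take the shifts ahead of the barriers. For the first single point, in electronic energy in the gas phase, the change from B3LYP-D3(BJ)/def2-SVP to M06-2X/6-31G(d)//B3LYP-D3(BJ)/def2-SVP raises the barrier, counted from the separated molecules, by 2.8 kcal/mol. The next single point keeps that functional and changes the basis set. Here, in electronic energy in the gas phase, the change from B3LYP-D3(BJ)/def2-SVP to M06-2X/def2-TZVP//B3LYP-D3(BJ)/def2-SVP raises the barrier, counted from the separated molecules, by 4.3 kcal/mol. The last single point changes the functional and returns to the basis set of the geometry. Here, in electronic energy in the gas phase, the change from B3LYP-D3(BJ)/def2-SVP to PBE0-D3(BJ)/def2-SVP//B3LYP-D3(BJ)/def2-SVP lowers the barrier, counted from the separated molecules, by 2.8 kcal/mol.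

And the barriers themselves? With the saddle point and the minima on both sides kept as optimised at B3LYP-D3(BJ)/def2-SVP, the barrier in electronic energy above the separated molecules in the gas phase comes to 18.8 kcal/mol at B3LYP-D3(BJ)/def2-SVP, 21.6 kcal/mol at M06-2X/6-31G(d), 23.1 kcal/mol at M06-2X/def2-TZVP and 15.9 kcal/mol at PBE0-D3(BJ)/def2-SVP.

Now look at the two ends of the step. What does each level say of the product against the two separate molecules? The first figure to write down is a reaction energy in electronic energy between the separate, relaxed molecules of the two sides at B3LYP-D3(BJ)/def2-SVP in the gas phase that comes to -27.5 kcal/mol. Beside it goes a reaction energy in electronic energy between the separate, relaxed molecules of the two sides at M06-2X/6-31G(d)//B3LYP-D3(BJ)/def2-SVP in the gas phase that comes to -32.3 kcal/mol. Then comes a reaction energy in electronic energy between the separate, relaxed molecules of the two sides at M06-2X/def2-TZVP//B3LYP-D3(BJ)/def2-SVP in the gas phase that comes to -26.0 kcal/mol. Last of the four comes a reaction energy in electronic energy between the separate, relaxed molecules of the two sides at PBE0-D3(BJ)/def2-SVP//B3LYP-D3(BJ)/def2-SVP in the gas phase that comes to -34.7 kcal/mol.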